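Two bonds to track in `C[N:2](C)Cc1ccoc1.C[CH2:7][Cl:4]>>C[N+:2](C)(Cc1ccoc1)[CH2:7]C.[Cl-:4]`: N2-C7 has to form and C7-Cl4 has to break. As drawn, from left to right, this step is a Menshutkin reaction (an amine with an alkyl halide).

Reading the left side, the amine is `C[N:2](C)Cc1ccoc1`. N2 is its nitrogen, bonded to three carbons: two methyl groups and a methylene group that links it to the ring. N2 carries no hydrogen. The ring is five-membered, with one oxygen among its atoms, and it looks the same on both sides of the arrow. The other partner is `C[CH2:7][Cl:4]`. C7 is its methylene carbon, bonded to a methyl group, two hydrogens and Cl4. Both partners are neutral as drawn.

On the right stands `C[N+:2](C)(Cc1ccoc1)[CH2:7]C`. N2 now has four bonds to carbon and a formal positive charge, and C7 is bonded to N2, its methyl carbon and its two hydrogens. Cl4 stands alone as chloride, with a formal negative charge. So a neutral pair of molecules goes over to a cation and an anion. Every other bond is the same on both sides.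

Three things stay open from the drawings alone: where the transition state lies, how high it stands, and what the two bonds look like along the path. I'll take them as the path offers them. Conventions go down here, so that later me doesn't mix them up: what follows is electronic energy at B3LYP-D3(BJ)/ma-def2-SVP (with p functions on hydrogen) in a conductor-like polarizable continuum model of acetonitrile wherever nothing else is named, with each barrier counted from the complex of the two partners; the geometries were optimised in that medium too. Also, by bond order is meant the Wiberg bond order in the IAO basis.

Where do N2, C7 and Cl4 stand on the way up? In the calculation, at 23% of the stretch of the path in which the bonds change the electronic energy at B3LYP-D3(BJ)/ma-def2-SVP (with p functions on hydrogen) in a conductor-like polarizable continuum model of acetonitrile is 8.6 kcal/mol above the complex of the two partners, with N2-C7 at 2.47 Å (bond order 0.14), C7-Cl4 at 2.15 Å (0.67).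

Where does the transition state lie? The transition state comes at 38% of the stretch of the path in which the bonds change. Judged by how far the bond changes have come, the transition state is early.

How high does it stand? The computed figure is a barrier in electronic energy above the complex of the two partners at B3LYP-D3(BJ)/ma-def2-SVP (with p functions on hydrogen) in a conductor-like polarizable continuum model of acetonitrile that comes to 10.2 kcal/mol. Right beside it goes a barrier in electronic energy above the complex of the two partners at ωB97M-V/def2-TZVP//B3LYP-D3(BJ)/ma-def2-SVP (with p functions on hydrogen) in a conductor-like polarizable continuum model of acetonitrile that comes to 16.9 kcal/mol.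

Along the path the bonds change in one stage.

What do N2-C7 and C7-Cl4 look like on the other side of the saddle point? On the computed path, at 75% of the stretch of the path in which the bonds change the electronic energy at B3LYP-D3(BJ)/ma-def2-SVP (with p functions on hydrogen) in a conductor-like polarizable continuum model of acetonitrile is 0.0 kcal/mol above the complex of the two partners, with N2-C7 at 1.93 Å (bond order 0.66), C7-Cl4 at 2.66 Å (0.12).

The point at 75% of that stretch is not the path's end: its energy stands 27.8 kcal/mol above the minimum at the product end of the path. The step has a -27.8 kcal/mol reaction energy in electronic energy between the minima at the two ends of the path at B3LYP-D3(BJ)/ma-def2-SVP (with p functions on hydrogen) in a conductor-like polarizable continuum model of acetonitrile.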